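`Cl[C:2]#[N+:1][N-:4]c1ccccc1.O=[N+]([O-])[CH:8]=[CH2:6]`

Start with the ring, class. Five atoms take part in the bond changes, and you can trace them round: C2, N1, N4, C6, C8, and back to C2. Three of them come from one molecule, two from the other.

Here is the three-atom partner with its labels: `Cl[C:2]#[N+:1][N-:4]c1ccccc1`. C2 carries the chlorine and is drawn with a triple bond to N1. N1 bears a formal positive charge. N4 bears a formal negative charge and holds the phenyl group. The other partner is `O=[N+]([O-])[CH:8]=[CH2:6]`. What do you see there? A carbon-carbon double bond, C8-C6, with the nitro group on C8 and a plain methylene end at C6.

Now the product, `O=[N+]([O-])[C@H:8]1[C:2](Cl)=[N:1][N:4](c2ccccc2)[CH2:6]1`. It contains a ring of five members. Read off what has happened. C2-C8 forms. N4-C6 forms. C2-N1 drops to a double bond, and C8-C6 drops to a single bond. Note which end meets which: the carbon with the chlorine is joined to the carbon with the nitro group, and the nitrogen with the phenyl group is joined to the methylene carbon.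

That leaves you with questions the drawings cannot answer. Where on the path does the transition state lie? How high is it? Has one of the two new bonds come further than the other when the top is reached? Does the path show one stage or several?

Two conventions before we walk. For energies, barriers are counted from the complex of the two partners; unless something else is named they are given in electronic energy, in the gas phase, at B3LYP-D3(BJ)/def2-SVP. For the bonds, the bond orders are of Wiberg's kind, in the IAO basis and the charges are IAO charges.

Stand at the reactant end and look at the two gaps that are to close, from C2 to C8 and from N4 to C6: at 1% of the stretch of the path in which the bonds change the electronic energy at B3LYP-D3(BJ)/def2-SVP in the gas phase is 1.7 kcal/mol above the complex of the two partners, with C2-C8 at 2.69 Å (bond order 0.06), N4-C6 at 2.68 Å (0.07).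

Next, look for the top. In the calculation, the transition state lies at 33% of the stretch of the path in which the bonds change. How is that position to be judged? Judged by how far the bond changes have come, the transition state is early. The height of the saddle point is a barrier in electronic energy above the complex of the two partners at B3LYP-D3(BJ)/def2-SVP in the gas phase that comes to 3.2 kcal/mol. On the same geometry the second method yields a barrier in electronic energy above the complex of the two partners at ωB97M-V/def2-TZVP//B3LYP-D3(BJ)/def2-SVP in the gas phase that comes to 5.2 kcal/mol.

Now the two new bonds at that top. Which has come further? As computed, at the transition state, N4-C6 and C2-C8 are about equally far along. Follow each of them past the saddle point: C2-C8 reaches half of its change at 58% of the stretch of the path in which the bonds change, and N4-C6 reaches half of its change at 58% of that stretch. And the number of stages? The path has a single stage.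

Walk on to the product end and look once again at the same two distances, at their bond orders, and at the energy: at 100% of the stretch of the path in which the bonds change the electronic energy at B3LYP-D3(BJ)/def2-SVP in the gas phase is 45.3 kcal/mol below the complex of the two partners, with C2-C8 at 1.60 Å (bond order 0.94), N4-C6 at 1.59 Å (0.91).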